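`Fc1ccccc1[C:8]#[N+:3][S-:4].C1CC1[C:5]#[CH:9]`

Two bonds have to form in this reaction, C8-C9 and S4-C5, and none has to break outright: C8-N3 and C9-C5, each drawn as a triple bond in its reactant, stand in the product as bonds of the new ring. The whole change, with its reacting atoms labelled, is `Fc1ccccc1[C:8]#[N+:3][S-:4].C1CC1[C:5]#[CH:9]>>Fc1ccccc1-[c:8]1[n:3][s:4][c:5](C2CC2)[cH:9]1`.

One reactant is `Fc1ccccc1C#[N+][S-]`, with labels `Fc1ccccc1[C:8]#[N+:3][S-:4]`. Its reacting part is a chain of three atoms: carbon C8, nitrogen N3 and sulfur S4. As drawn, N3 carries a positive formal charge and S4 a negative one. C8 carries a benzene ring, and a fluorine atom sits on the ring carbon next to the point of attachment. The other reactant is ethynylcyclopropane, `C#CC1CC1`, with labels `C1CC1[C:5]#[CH:9]`. Its triple bond joins C5 and C9. C5 carries the cyclopropyl group, while C9 is the terminal carbon and carries a single hydrogen.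

The product is `Fc1ccccc1-c1cc(C2CC2)sn1`, with labels `Fc1ccccc1-[c:8]1[n:3][s:4][c:5](C2CC2)[cH:9]1`. It is an isothiazole, a five-membered ring with nitrogen and sulfur next to each other. Going round the ring from the nitrogen, the atoms are N3, S4, C5, C9 and C8. N3 and S4 stay bonded to each other, as they were in the chain. The fluorinated benzene ring stays on C8, which now stands beside N3 and C9 in the ring. The cyclopropyl group stays on C5, which now stands beside S4 and C9. The hydrogen stays on C9, the ring carbon between the two substituted carbons.

A card of this reaction's class is counted over 41 reactions that we have computed ourselves, each with a path that joins its two ends; each is, as drawn, a 1,3-dipolar cycloaddition of a nitrile sulfide to an alkyne; all of them are computed here along the path that bonds the substituted carbon of the alkyne to the sulfur end of the dipole, and pair a nitrile sulfide with a terminal alkyne; this reaction, of which the same holds, is not among them. The level is ωB97M-V/def2-TZVP//B3LYP-D3(BJ)/def2-SVP in the gas phase, the energies are electronic, and a barrier counts from the separated molecules. Eight of ten barriers of the card lie between 5.6 kcal/mol and 11.5 kcal/mol; the median, 8.4 kcal/mol, is the estimate for this reaction. As an estimate for a member left out, the median of the others has a mean absolute error of 1.9 kcal/mol; for 44% of the members it lies within two kcal/mol. Calculated, this reaction's barrier is 11.5 kcal/mol. Against the card's middle eight tenths this barrier lies at the span's upper edge. The estimate came out 3.1 kcal/mol too low, a miss larger than the card's mean error of 1.9 kcal/mol. At the saddle point, C8-C9: between 2.16 Å and 2.36 Å in eight of ten of the card's reactions, 2.24 Å in their median, which is the estimate, 2.24 Å in the calculation, 0.00 Å apart; S4-C5: between 2.71 Å and 3.32 Å in eight of ten of the card's reactions, 2.85 Å in their median, which is the estimate, 2.85 Å in the calculation, 0.00 Å apart. S4-C5 is the longer of the two forming bonds in the card's estimate and in the calculation alike. As judged by how far its bonds have changed, the saddle point is early.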